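`N[c:2]1[cH:4][n:6][nH][c:9]1N`

Look at the three atoms N6, C9 and the nitrogen that carries the hydrogen: at the saddle point the reacting atoms C9 and N6 form a ring of three atoms with the bridging nitrogen. You start from `N[c:2]1[cH:4][n:6][nH][c:9]1N`, a five-membered ring with two neighbouring nitrogens and an amino group on each of C2 and C9. You end at `N[C:2]1=[CH:4][N:6]2N[C@@:9]21N`. What has to happen between the two drawings? C9-N6 forms across the ring. That one new bond divides the old ring into two fused rings that share it. The other changes run around the carbon side. C9-C2 drops to a single bond. C2-C4 rises to a double bond. C4-N6 drops to a single bond. C9 now bears four single bonds and has become a stereocentre.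

The saddle point and the minima on both sides of it were optimised at B3LYP-D3(BJ)/def2-SVP in the gas phase. Every other level you meet below is a single point on those structures. Now the questions for you. How high is the climb to this saddle point? How much does that height move when the functional and the basis set are changed? And where does the product end lie relative to the start?

One convention before any energy: unless something else is named, an energy here is an electronic energy at B3LYP-D3(BJ)/def2-SVP in the gas phase, and a barrier is counted from the minimum at the reactant end of the path.

Take the barriers in turn. The calculation finds that, with the saddle point and the minima on both sides kept as optimised at B3LYP-D3(BJ)/def2-SVP, the barrier in electronic energy above the minimum at the reactant end of the path in the gas phase comes to 94.2 kcal/mol at B3LYP/def2-SVP, 92.6 kcal/mol at M06-2X/def2-TZVP and 94.7 kcal/mol at B3LYP-D3(BJ)/def2-SVP.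

What about the two ends of the path? At the geometry's own level the calculation gives a reaction energy of 78.0 kcal/mol in electronic energy between the minima at the two ends of the path at B3LYP-D3(BJ)/def2-SVP in the gas phase. Leaving out the correction term, it gives a reaction energy of 77.5 kcal/mol in electronic energy between the minima at the two ends of the path at B3LYP/def2-SVP//B3LYP-D3(BJ)/def2-SVP in the gas phase. With the other functional and basis set it gives a reaction energy of 73.1 kcal/mol in electronic energy between the minima at the two ends of the path at M06-2X/def2-TZVP//B3LYP-D3(BJ)/def2-SVP in the gas phase.

Now set each barrier against the one at the geometry's own level, in the same order. According to the calculation, going from B3LYP-D3(BJ)/def2-SVP to B3LYP/def2-SVP//B3LYP-D3(BJ)/def2-SVP, in electronic energy in the gas phase, moves the barrier, counted from the minimum at the reactant end of the path, by 0.5 kcal/mol, which counts as about the same. And the other functional? According to the calculation, going from B3LYP-D3(BJ)/def2-SVP to M06-2X/def2-TZVP//B3LYP-D3(BJ)/def2-SVP, in electronic energy in the gas phase, lowers the barrier, counted from the minimum at the reactant end of the path, by 2.1 kcal/mol.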